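Which bonds have to be made and broken among the named atoms of `Clc1ccccc1[C@@H:8]1[CH:1]=[CH:5][CH2:3][CH:11]=[CH:7]1>>Clc1ccccc1-[c:8]1[cH:1][cH:5][cH:3][cH:11][cH:7]1.[H][H]`? The step drawn here, read from left to right, is a loss of dihydrogen from a cyclohexa-1,4-diene to an arene. You make one bond, H8-H3, and you break two, H8-C8 and C3-H3. Where do those two hydrogens sit? Both stand on the six-membered carbon ring of the reactant, `Clc1ccccc1[CH:8]1[CH:1]=[CH:5][CH2:3][CH:11]=[CH:7]1`, and C8 and C3 lie at opposite ends of that ring. C8 carries H8 and the chlorophenyl group, whose chlorine stands on the ring carbon next to the point of attachment. C3 carries H3 and one further hydrogen. What about the ring bonds? In the reactant, C1-C5 and C11-C7 are drawn double, while C8-C1, C8-C7, C5-C3 and C3-C11 are drawn single. In the product `Clc1ccccc1-[c:8]1[cH:1][cH:5][cH:3][cH:11][cH:7]1`, C8, C1, C5, C3, C11 and C7 are all drawn as arene carbons, and the chlorophenyl group stands on C8. The second product, `[H][H]`, is the molecule made of H8 and H3. All barriers rest on electronic energies from B3LYP-D3(BJ)/def2-SVP; the geometries are those optimised in the gas phase, and a solvent model enters by single-point energies on them; every barrier is taken from the reactant at its lowest located minimum. The barrier of this step is 45.1 kcal/mol in a conductor-like polarizable continuum model of acetonitrile, 45.3 kcal/mol in the SMD (solvation model based on density) continuum model of acetonitrile, and the shift is +0.2 kcal/mol. Taking the 117 counted steps of the class together, the same change of model shifts the barrier by +0.3 kcal/mol in the median, and by +0.2 kcal/mol to +0.3 kcal/mol in eight of ten; this step is one of the counted; it lies at the lower edge of that span. Should a further step of the class come up, the class's rule gives that step's barrier in the SMD model of acetonitrile as the one in the conductor-like model of acetonitrile plus 0.3 kcal/mol; the margin that goes with the estimate is 0.1 kcal/mol, the span's greatest distance from the median; the margin speaks of the shift alone and leaves open whether either model is right. For the step at hand, 45.1 kcal/mol plus 0.3 kcal/mol gives 45.4 kcal/mol; in the SMD model of acetonitrile the calculation finds 45.3 kcal/mol, a distance of 0.1 kcal/mol, inside the margin; the barrier in the conductor-like model of acetonitrile, left as it is, lies 0.2 kcal/mol from the value computed in the SMD model of acetonitrile.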